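Look at the two partners as drawn. In `C=C[C:6]#[N+:5][O-:7]` a vinyl group sits on C6, and the chain runs from C6 through N5 to O7, with a formal plus charge on N5 and a formal minus charge on O7. In `CSC1=CC(=O)[CH:9]=[CH:4]C1=O` C9 and C4 are the two carbons of a ring double bond, each carrying a hydrogen, and each has a ring carbonyl group next to it. The methylthio group sits on the other ring double bond, on the carbon beside the carbonyl group attached to C4.

The reaction as drawn is `C=C[C:6]#[N+:5][O-:7].CSC1=CC(=O)[CH:9]=[CH:4]C1=O>>C=C[C:6]1=[N:5][O:7][C@@H:4]2C(=O)C(SC)=CC(=O)[C@H:9]12`. Two bonds form, C6-C9 and O7-C4. C9-C4 drops to a single bond, and C6-N5 is drawn triple on the left and double on the right. As drawn, from left to right, this step is a 1,3-dipolar cycloaddition of a nitrile oxide to an alkene.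

The saddle point and the minima on both sides were optimised at B3LYP-D3(BJ)/def2-SVP, and every other level here is a single point on those structures. At the saddle point the reacting atoms form a ring of five atoms. A paper hands a chemist a barrier at some level. What does each other level make of this barrier, and what does it make of the reaction energy?

The setting, unless another is named: electronic energy, B3LYP-D3(BJ)/def2-SVP, the gas phase, with a barrier measured from the separated molecules. Take the two levels that share a basis set. Going from B3LYP-D3(BJ)/def2-SVP to B3LYP/6-31G(d)//B3LYP-D3(BJ)/def2-SVP, in electronic energy in the gas phase, raises the barrier, counted from the separated molecules, by 7.2 kcal/mol. For the second of that pair, going from B3LYP-D3(BJ)/def2-SVP to M06-2X/6-31G(d)//B3LYP-D3(BJ)/def2-SVP, in electronic energy in the gas phase, raises the barrier, counted from the separated molecules, by 4.2 kcal/mol.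

Next come two levels that share a functional and differ in basis set. Going from B3LYP-D3(BJ)/def2-SVP to PBE0-D3(BJ)/def2-SVP//B3LYP-D3(BJ)/def2-SVP, in electronic energy in the gas phase, moves the barrier, counted from the separated molecules, by 0.2 kcal/mol: the two values count as about the same. With the second basis set, going from B3LYP-D3(BJ)/def2-SVP to PBE0-D3(BJ)/def2-TZVP//B3LYP-D3(BJ)/def2-SVP, in electronic energy in the gas phase, raises the barrier, counted from the separated molecules, by 2.9 kcal/mol. A different functional closes the series: going from B3LYP-D3(BJ)/def2-SVP to ωB97M-V/def2-TZVP//B3LYP-D3(BJ)/def2-SVP, in electronic energy in the gas phase, raises the barrier, counted from the separated molecules, by 5.0 kcal/mol.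

Those are the shifts. How high is the barrier itself at each level? Keeping the structures of the saddle point and of the minima on both sides as B3LYP-D3(BJ)/def2-SVP gave them, the barrier in electronic energy above the separated molecules in the gas phase is 3.9 kcal/mol at B3LYP-D3(BJ)/def2-SVP, 11.1 kcal/mol at B3LYP/6-31G(d), 8.1 kcal/mol at M06-2X/6-31G(d), 3.7 kcal/mol at PBE0-D3(BJ)/def2-SVP, 6.8 kcal/mol at PBE0-D3(BJ)/def2-TZVP and 8.9 kcal/mol at ωB97M-V/def2-TZVP.

Now the far end of the path: how much energy does the step give back, going from the separated partners to the relaxed product? The calculation starts from a reaction energy of -34.7 kcal/mol between the separate, relaxed molecules of the two sides, in electronic energy at B3LYP-D3(BJ)/def2-SVP in the gas phase. The pair sharing a basis set opens with a reaction energy of -29.5 kcal/mol between the separate, relaxed molecules of the two sides, in electronic energy at B3LYP/6-31G(d)//B3LYP-D3(BJ)/def2-SVP in the gas phase. Its second member has a reaction energy of -43.7 kcal/mol between the separate, relaxed molecules of the two sides, in electronic energy at M06-2X/6-31G(d)//B3LYP-D3(BJ)/def2-SVP in the gas phase. The pair sharing a functional opens with a reaction energy of -41.0 kcal/mol between the separate, relaxed molecules of the two sides, in electronic energy at PBE0-D3(BJ)/def2-SVP//B3LYP-D3(BJ)/def2-SVP in the gas phase. Its second member has a reaction energy of -37.7 kcal/mol between the separate, relaxed molecules of the two sides, in electronic energy at PBE0-D3(BJ)/def2-TZVP//B3LYP-D3(BJ)/def2-SVP in the gas phase. The series closes with a reaction energy of -41.3 kcal/mol between the separate, relaxed molecules of the two sides, in electronic energy at ωB97M-V/def2-TZVP//B3LYP-D3(BJ)/def2-SVP in the gas phase.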